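What sits on the reacting atoms of `O=[C:6](N/[N:5]=[CH:2]\O)[OH:1]>>O=[C:6]1N[N:5]1[CH:2](O)[OH:1]`? C6 is the carbon of a carbamic acid group: it bears a carbonyl oxygen, the hydroxyl oxygen O1 and a nitrogen with one hydrogen. That nitrogen is joined to N5. N5 is double-bonded to C2, and C2 bears a hydroxyl group and one hydrogen.

The bonds that change in this step: a carbon-nitrogen bond forms, a carbon-oxygen bond forms, a carbon-oxygen bond breaks and a carbon-nitrogen double bond becomes a single bond; the members of its class, steps that start from one molecule, drawn from a public data set and recomputed here, share this pattern. In the steps of one class the same bonds change and the same ones share an atom; the members have at most 9 non-hydrogen atoms.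

Between which atoms do these changes run? C6-O1 breaks and C2-O1 forms, which takes O1 with its hydrogen from C6 to C2. C6-N5 forms, and C2-N5 drops to a single bond.

Which atoms make up the ring at the saddle point? C6, N5, C2 and O1 are the ring of four reacting atoms there.

What is new in the product, `O=[C:6]1N[N:5]1[CH:2](O)[OH:1]`? The new C6-N5 bond closes a three-membered ring of C6, N5 and the nitrogen that bears one hydrogen, with the carbonyl group of C6 now part of that ring. N5 now bears C2 as a substituent on the ring, and C2 now bears two hydroxyl groups and one hydrogen.

Counted from the minimum at the reactant end of the path: electronic energies, gas phase, geometries from B3LYP-D3(BJ)/def2-SVP throughout.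

At B3LYP-D3(BJ)/def2-SVP this step's barrier is 81.3 kcal/mol, at ωB97M-V/def2-TZVP 73.7 kcal/mol: a move by -7.6 kcal/mol. Its class, 74 steps computed alike, has a median of +0.9 kcal/mol for that change, with eight of ten from -3.3 kcal/mol to +3.1 kcal/mol: this step lies under the lower end of that span. The class's median move, +0.9 kcal/mol, is smaller than the allowance, so it is the allowance that counts; for a next step of this class computed alike, add the class's median to its barrier at B3LYP-D3(BJ)/def2-SVP and allow 4.2 kcal/mol either way for the barrier at ωB97M-V/def2-TZVP: eight of ten or more of the counted steps lay inside. With nothing added this step's barrier at B3LYP-D3(BJ)/def2-SVP lies 7.6 kcal/mol from the one at ωB97M-V/def2-TZVP; the class's median brings it to 82.2 kcal/mol, which is 8.5 kcal/mol off: outside the allowance; on this step the median added makes the miss larger, not smaller. This step is itself among the 74 steps counted.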